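The diene `[CH2:6]=[CH:3][C:7](=[CH2:1])C1CC1` carries a cyclopropyl group on C7, one of its two inner carbons; the other inner carbon, C3, bears only hydrogen, and both ends, C1 and C6, are methylene carbons. In the partner `O=C1[CH:9]=[CH:4]C(=O)O1` the carbons C4 and C9 share a double bond inside a five-membered anhydride ring, and each of them stands next to a carbonyl group.

Which bonds must change to reach `O=C1OC(=O)[C@@H:9]2[CH2:6][CH:3]=[C:7](C3CC3)[CH2:1][C@H:4]12`? C6-C9 forms and C1-C4 forms. C6-C3, C7-C1 and C9-C4 each drop to a single bond, while C3-C7 rises to a double bond. The cyclopropyl group ends up on that new double bond, and the anhydride ring stays intact, now fused to a cyclohexene ring.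

What does the saddle point look like? The reacting atoms form a ring of six atoms there, and the approach is endo. The whole step, with labels, is `C1CC1[C:7]([CH:3]=[CH2:6])=[CH2:1].O=C1OC(=O)[CH:4]=[CH:9]1>>O=C1OC(=O)[C@H:4]2[CH2:1][C:7](C3CC3)=[CH:3][CH2:6][C@@H:9]12`.

How high is the barrier, and how does the number depend on the level at which the energy is taken? A convention comes before any number: what follows is electronic energy at B3LYP-D3(BJ)/def2-SVP in the gas phase wherever nothing else is named, with each barrier counted from the separated molecules. The saddle point and the minima on both sides were optimised at that level, and every other level is a single point on those structures.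

At the geometry's own level the calculation finds a barrier of 2.5 kcal/mol in electronic energy above the separated molecules at B3LYP-D3(BJ)/def2-SVP in the gas phase. Across the step stands a reaction energy in electronic energy between the separate, relaxed molecules of the two sides at B3LYP-D3(BJ)/def2-SVP in the gas phase that comes to -49.6 kcal/mol.

What does the other small basis set give with the dispersion term kept? The answer is a barrier of 2.2 kcal/mol in electronic energy above the separated molecules at B3LYP-D3(BJ)/6-31G(d)//B3LYP-D3(BJ)/def2-SVP in the gas phase. As for the shift, set against B3LYP-D3(BJ)/def2-SVP, B3LYP-D3(BJ)/6-31G(d)//B3LYP-D3(BJ)/def2-SVP moves the barrier, counted from the separated molecules, by 0.3 kcal/mol, which counts as about the same, both in electronic energy in the gas phase.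

And with the dispersion term left out of the name? Here the step has a barrier of 14.2 kcal/mol in electronic energy above the separated molecules at B3LYP/6-31G(d)//B3LYP-D3(BJ)/def2-SVP in the gas phase. Set against B3LYP-D3(BJ)/def2-SVP, B3LYP/6-31G(d)//B3LYP-D3(BJ)/def2-SVP raises the barrier, counted from the separated molecules, by 11.7 kcal/mol, both in electronic energy in the gas phase. The energy of the step itself appears as a reaction energy in electronic energy between the separate, relaxed molecules of the two sides at B3LYP/6-31G(d)//B3LYP-D3(BJ)/def2-SVP in the gas phase that comes to -39.7 kcal/mol.

Next in line is a level of another family. It yields a barrier of 7.0 kcal/mol in electronic energy above the separated molecules at M06-2X/6-311+G(d,p)//B3LYP-D3(BJ)/def2-SVP in the gas phase, and set against B3LYP-D3(BJ)/def2-SVP, M06-2X/6-311+G(d,p)//B3LYP-D3(BJ)/def2-SVP raises the barrier, counted from the separated molecules, by 4.5 kcal/mol, both in electronic energy in the gas phase.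

With that same basis set, what comes from the range-separated level? The single points return a barrier of 9.5 kcal/mol in electronic energy above the separated molecules at ωB97X-D/6-311+G(d,p)//B3LYP-D3(BJ)/def2-SVP in the gas phase. Set against B3LYP-D3(BJ)/def2-SVP, ωB97X-D/6-311+G(d,p)//B3LYP-D3(BJ)/def2-SVP raises the barrier, counted from the separated molecules, by 7.1 kcal/mol, both in electronic energy in the gas phase.

One level remains. For it the computed value is a barrier of 10.3 kcal/mol in electronic energy above the separated molecules at ωB97M-V/def2-TZVP//B3LYP-D3(BJ)/def2-SVP in the gas phase, and set against B3LYP-D3(BJ)/def2-SVP, ωB97M-V/def2-TZVP//B3LYP-D3(BJ)/def2-SVP raises the barrier, counted from the separated molecules, by 7.8 kcal/mol, both in electronic energy in the gas phase.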